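Let us begin with what sits on the reacting atoms in the drawing: `[CH:9]#[N+:8][NH-:5].C1COC([C:6]#[N:4])O1>>C1COC([c:6]2[nH:5][n:8][cH:9][n:4]2)O1`. Partner A is `[CH:9]#[N+:8][NH-:5]`, which bears N5, N8 and C9, and partner B is `[N:4]#[C:6]C1OCCO1`, which bears N4 and C6. In partner A, C9 carries one hydrogen and a triple bond to N8. N8 bears the formal plus charge, and its other neighbour, N5, bears one hydrogen and the formal minus charge. In partner B, C6 is the carbon of the cyano group, triple-bonded to N4. The other neighbour of C6 is the ring carbon that stands between the two oxygens of a five-membered ring.

As drawn, from left to right, this step is a 1,3-dipolar cycloaddition of a nitrile imine to a nitrile.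

Two bonds form, C9-N4 and N5-C6, and they close a ring of five atoms. In the drawing no bond breaks outright; both triple bonds of the partners end up inside that ring. So we have some questions for the board. Does one of the new bonds run ahead of the other? Where along the path does the saddle point lie? Which partner gives electrons? And what does it cost to bend each partner into shape?

Let us take the geometry now. The calculation has C9-N4 at 2.21 Å and N5-C6 at 2.20 Å at the transition state. For scale, the finished ring has a C9-N4 distance of 1.36 Å at the product end of the path and an N5-C6 distance of 1.35 Å. To say how far each bond has come, we need a measure: bond orders are Wiberg bond orders in the IAO basis and charges are IAO charges, at B3LYP-D3(BJ)/def2-SVP. The optimised structure has C9-N4 with a bond order of 0.25 at the transition state and N5-C6 with a bond order of 0.24. The bonds already present in the partners stand at N8-N5 with a bond order of 1.43, C9-N8 with a bond order of 2.16 and N4-C6 with a bond order of 2.63.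

In terms of progress, on average the two forming bonds stand at 19% of their change in bond order, and at the transition state, N5-C6 and C9-N4 are about equally far along. Following the whole path, along the path C9-N4 and N5-C6 change together. That settles our first two questions: the path has a single stage, and the saddle point is early.

Now the electrons. Looking at the two molecules as wholes, partner A has given up 0.08 e of charge at the transition state, and partner B has taken up 0.08 e of charge at the transition state. At the carbon end of partner A we find -0.20 e on C9 at the reactant end of the path and -0.07 e on C9 at the transition state.

How high is the climb to this point? Here energies are given in free energy (harmonic, 1 M) at M06-2X/def2-TZVP//B3LYP-D3(BJ)/def2-SVP in the gas phase, unless something else is named, and a barrier is counted from the complex of the two partners. The calculation arrives at a barrier in free energy (harmonic, 1 M) above the complex of the two partners at M06-2X/def2-TZVP//B3LYP-D3(BJ)/def2-SVP in the gas phase that comes to 15.5 kcal/mol.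

Let us turn to the cost of bending the partners. The electronic distortion energy of partner B at B3LYP-D3(BJ)/def2-SVP in the gas phase, 3.8 kcal/mol, is smaller than that of partner A, 14.4 kcal/mol. On the same footing, the 14.4 kcal/mol of electronic energy to distort partner A, the 3.8 kcal/mol of electronic energy to distort partner B and the electronic interaction energy of -14.0 kcal/mol between them add up to the barrier of 4.2 kcal/mol in electronic energy above the separated molecules at B3LYP-D3(BJ)/def2-SVP in the gas phase.

Back in free energy, where does the step end? The two ends of the path are separated by a -71.7 kcal/mol reaction energy in free energy (harmonic, 1 M) between the minima at the two ends of the path at M06-2X/def2-TZVP//B3LYP-D3(BJ)/def2-SVP in the gas phase.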